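`COc1ccccc1[C:4]1=[C:5](C#N)[C@H:2]2O[C@@H:9]1[CH:7]=[CH:3]2>>COc1ccccc1[C:4]#[C:5]C#N.o1[cH:2][cH:3][cH:7][cH:9]1`

`CCOC(=O)[C:4]1=[C:5](C#N)[C@H:2]2O[C@@H:9]1[CH:7]=[CH:3]2>>CCOC(=O)[C:4]#[C:5]C#N.o1[cH:2][cH:3][cH:7][cH:9]1`

Each of the two reactions drawn here, read from left to right, is a retro-Diels-Alder loss of an alkyne from a 7-oxanorbornadiene to a furan.

The bicyclic core stays the same in the 2-methoxyphenyl member and the ethoxycarbonyl member. An oxygen atom bridges C2 and C9, which are also linked by two carbon bridges: C3 and C7, joined by a double bond, and C4 and C5, joined by a double bond as well. A cyano group stands on C5 in both members. Two bonds break in each reaction, C2-C5 and C9-C4, and no new bond joins atoms that were apart. Within the oxygen-containing ring, C2-C3 rises to a double bond, C7-C9 rises to a double bond, and C3-C7 drops to a single bond. C4-C5, drawn double in the reactant, is drawn triple in the product. The one group that differs stands on C4, an atom that loses its bond to C9, and it therefore sits directly on a reacting atom. In the 2-methoxyphenyl member this group is a benzene ring, attached at a ring carbon next to the one that bears the methoxy group. In the ethoxycarbonyl member it is an ethyl ester, attached through its carbonyl carbon. Each reaction gives two molecules. One is furan, its ring made of C2, C3, C7, C9 and the bridging oxygen. The other is an alkyne that carries the cyano group on C5 and the varied group on C4.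

A barrier means, for both members, the height above the reactant at its lowest located minimum; the geometries come from B3LYP-D3(BJ)/def2-SVP for both kinds of energy, the harmonic frequencies from the same level; the level B3LYP-D3(BJ)/def2-SVP and the gas phase hold for every barrier here; at 1.0 kcal/mol or less a gap counts as too close to call; a free energy here means 298.15 K and an ideal gas at 1 atm for every molecule. In electronic energy the barrier is 33.4 kcal/mol for the 2-methoxyphenyl member and 30.9 kcal/mol for the ethoxycarbonyl member: the two lie 2.5 kcal/mol apart, and the ethoxycarbonyl member has the lower barrier. The 2-methoxyphenyl member's barrier stands at 30.1 kcal/mol and the ethoxycarbonyl member's at 27.6 kcal/mol in free energy; the ethoxycarbonyl member's is the lower by 2.5 kcal/mol. Going from electronic energy to free energy, the barrier of the 2-methoxyphenyl member moves by -3.3 kcal/mol, that of the ethoxycarbonyl member by -3.3 kcal/mol; the gap, the ethoxycarbonyl member's barrier less the 2-methoxyphenyl member's, stays at -2.5 kcal/mol: no move, to the tenth. Among 202 counted pairs that 157 reactions of the class form, the median size of a barrier's move is 3.7 kcal/mol, that of a gap's move 0.2 kcal/mol; 0.5 kcal/mol or less holds for eight of ten gaps; counted over the 95 pairs whose gap is called in electronic energy: the same order in free energy in 82, the other order in none, too close to call in 13; the count holds this pair too. With a further pair of the class in view, the gap in electronic energy stands for the gap in free energy, give or take 0.5 kcal/mol in eight cases of ten; the barriers themselves move at least twice as far: 3.7 kcal/mol in the median against 0.2 kcal/mol; none of these numbers says how accurate the harmonic treatment is. The gap of this pair moves by 0.0 kcal/mol, which lies within the 0.5 kcal/mol of eight in ten; and the order stands: the lower barrier is the ethoxycarbonyl member's in electronic energy and in free energy.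

How often such an estimate holds was counted on some computed cases of the class; for further cases it may hold less often.

The electronic barriers are better taken from ωB97M-V/def2-TZVP, which on the same geometries gives 40.5 kcal/mol for the 2-methoxyphenyl member and 40.1 kcal/mol for the ethoxycarbonyl member. By those values the two barriers are too close to rank. In free energy, by the same corrections as above, they become 37.2 kcal/mol for the 2-methoxyphenyl member and 36.8 kcal/mol for the ethoxycarbonyl member, so there the two barriers are too close to rank.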